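What do the two kinds of calculation give for the barrier of this step, and what do I allow for on a next step of its class?

Begin with the drawing, `[H]/[N:1]=[CH:3]/[CH:8](N)[CH:5](C)[NH:4]N>>C/[CH:5]=[N:4]/N.N/[CH:8]=[CH:3]\[NH2:1]`: C8, next to the imine carbon C3, bears an amino group, C5 bears a methyl group, and N4 bears a further amino group along with H4. This step is classed by the bonds that change in it: a hydrogen-nitrogen bond forms, a carbon-carbon bond breaks, a hydrogen-nitrogen bond breaks, a carbon-carbon single bond becomes a double bond, a carbon-nitrogen single bond becomes a double bond and a carbon-nitrogen double bond becomes a single bond; the other members are steps that start from one molecule, taken from a public data set and computed anew, that share this pattern. In the steps of one class the same bonds change and the same ones share an atom; the members have at most 10 non-hydrogen atoms.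

The reactant is one open chain: N1, which bears one hydrogen, is doubly bonded to C3, C3 is joined to C8, C8 to C5, and C5 to N4. C3, C8 and C5 each bear one hydrogen. N4-H4 breaks and N1-H4 forms, and N1 now bears two hydrogens. C5-C8 breaks, and the chain parts into two molecules. At the saddle point the reacting atoms form a ring of six atoms. One product is `C/[CH:5]=[N:4]/N`, the hydrazone of acetaldehyde, in which C5-N4 rises to a double bond. The other is `N/[CH:8]=[CH:3]\[NH2:1]`, a diaminoethene, in which C3-C8 rises to a double bond and N1-C3 drops to a single bond.

Electronic energies in the gas phase, barriers from the minimum at the reactant end of the path; both levels on geometries from B3LYP-D3(BJ)/def2-SVP. The barrier of this step: 30.4 kcal/mol at B3LYP/def2-SVP; 28.6 kcal/mol at B3LYP-D3(BJ)/def2-SVP; the move, -1.8 kcal/mol. For that change the class's median is -0.7 kcal/mol over 46 steps computed alike; eight of ten lie between -1.4 kcal/mol and -0.2 kcal/mol; this step lies under the lower end of that span. For a next step of this class computed alike, add the class's median to its barrier at B3LYP/def2-SVP and allow 0.7 kcal/mol either way for the barrier at B3LYP-D3(BJ)/def2-SVP: eight of ten or more of the counted steps lay inside. With nothing added this step's barriers at B3LYP/def2-SVP and at B3LYP-D3(BJ)/def2-SVP lie 1.8 kcal/mol apart; the sum with the median, 29.7 kcal/mol, is 1.1 kcal/mol off, outside the allowance. This step is itself among the 46 steps counted. On the same geometries the more reliable ωB97M-V/def2-TZVP gives this step a barrier of 38.7 kcal/mol.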